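The purine, the sugar and the ether arm keep all their connections on both sides of this step, and a single drawing serves for start and end: `O([CH2:3][CH:6]1[CH2:1][CH2:2][C:7]([CH2:4][CH2:8]1)([F:5])[F:9])c1nc(N)c2c(n1)n(cn2)[C@@H]1O[C@@H]([C@@H](O)[C@H]1O)C`. No bond forms or breaks: this is a cyclohexane ring passing out of its chair. The moving part is C6-C8-C4-C7-C2-C1, which is the carbocycle itself. C6 carries the arm, which runs through C3 and an oxygen to the purine, and C7, directly across the ring, carries F5 and F9, while C1, C2, C4 and C8 carry only hydrogens. The purine holds an amino group and is attached through a ring nitrogen to the sugar, which bears a methyl group and two hydroxyl groups. The source of energies and coordinates is the neural network potential OrbMol v2. This answer moves from the drawing to the forecast and then to the calculation.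

The forecaster began from plain cyclohexane, reasoning that C6 and C7 sat directly across the ring from each other and shared no close contact. It then took a little off the barrier, mistakenly judging that the short carbon-fluorine bonds and small fluorine atoms made eclipsing around C7 cheaper than two hydrogens did; in fact fluorine is larger than hydrogen and its bond to carbon is longer. F9 was thought to lose little on leaving the chair, its contacts across the ring face being mild, and the two carbon-fluorine dipoles stayed fixed relative to each other, leaving little electrostatic change. The arm on C6 was expected to find a pseudo-equatorial or isoclinal position in the twist-boat at only a small penalty. The purine and sugar were judged too distant to interfere, although the flexible arm could gain or lose a little dispersion contact. The forecaster therefore settled on a barrier just under that of the plain ring and a twist-boat somewhat above the start.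

The calculation comes next. The potential aims to copy ωB97M-V/def2-TZVPD. The ring starts as a chair and ends as a twist-boat. In the chair, C3 on C6 is equatorial, F5 on C7 is equatorial and F9 on C7 is axial. A chair with an axial group need not be the lower of the ring's two chairs. Gas-phase electronic energy is meant, measured from the starting minimum. The climb out of the chair takes a 10.4 kcal/mol barrier. The barrier belongs to a single initial conformer. At the top the ring's puckering amplitude comes to 0.58 Å; it is 0.56 Å in the chair and 0.75 Å in the twist-boat. The end lies 5.4 kcal/mol above the start, and the twist-boat has a return barrier of 5.0 kcal/mol. This is the first leg of a ring inversion; the way on to the other chair was not computed. Two verdicts on the forecast remain. On the barrier the forecaster offered 10.0 kcal/mol, which is 0.4 kcal/mol too low. The guess of 5.4 kcal/mol for end minus start met the computed value.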